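Start with what you can read off the drawing: `CS[c:1]1o[cH:6][cH:2][cH:4]1.c1cc(C[CH:9]=[O:5])co1>>CS[C@@:1]12O[C@@H:6]([CH:2]=[CH:4]1)[C@H:9](Cc1ccoc1)[O:5]2`. On the left you have a furan, a five-membered ring with one oxygen. A methylthio group sits on C1, right next to the ring oxygen, and C6, on the other side of that oxygen, carries a hydrogen. The partner is an aldehyde: C9 bears O5 and a hydrogen, and a methylene group links C9 to a second furan ring. What must change? C6-C9 forms and C1-O5 forms, so two new bonds join the molecules. C2-C4 rises to a double bond, while C6-C2, C4-C1 and C9-O5 each drop to a single bond.

The step drawn here, read from left to right, is a hetero-Diels-Alder reaction of a diene with a heterodienophile.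

What can you say before any calculation? The forecaster reasoned that a furan would be reluctant to give up its delocalisation. It judged the unactivated aldehyde a poor partner without an acid to polarise it. Both facts should push the barrier up. The forecaster expected sulfur to help somewhat by stabilising a partial positive charge at C1. For the end of the step, it reasoned that two pi bonds would be traded for two sigma bonds. It expected that trade to end downhill, despite the lost delocalisation of the ring.

Now for the numbers. The level is ωB97M-V/def2-TZVP//B3LYP-D3(BJ)/def2-SVP in the gas phase, the energies are given in electronic energy and a barrier is counted from the separated molecules, unless something else is named. The saddle point is exo, with the reacting atoms in a ring of six atoms. For this structure the calculation finds a barrier that comes to 20.0 kcal/mol above the separated molecules, in electronic energy at ωB97M-V/def2-TZVP//B3LYP-D3(BJ)/def2-SVP in the gas phase. On the height of the climb, the blind forecast of 28.0 kcal/mol for the barrier in electronic energy above the separated molecules at ωB97M-V/def2-TZVP//B3LYP-D3(BJ)/def2-SVP in the gas phase proved 8.0 kcal/mol too high.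

Is that the only number you could quote? Go through the kinds of energy. Next comes a barrier that comes to 22.0 kcal/mol above the separated molecules, in electronic energy with zero-point energy at ωB97M-V/def2-TZVP//B3LYP-D3(BJ)/def2-SVP in the gas phase. Then you meet a barrier that comes to 20.9 kcal/mol above the separated molecules, in enthalpy at ωB97M-V/def2-TZVP//B3LYP-D3(BJ)/def2-SVP in the gas phase. The step to free energy brings a barrier that comes to 36.6 kcal/mol above the separated molecules, in free energy (harmonic, 1 atm) at ωB97M-V/def2-TZVP//B3LYP-D3(BJ)/def2-SVP in the gas phase.

What about the soft vibrations? The treatment of low modes after Grimme gives each vibration an entropy between that of a harmonic oscillator and that of a free rotor, closer to the rotor the softer the vibration, while zero-point energy and enthalpy stay harmonic. With it you read a barrier that comes to 36.8 kcal/mol above the separated molecules, in free energy (low modes after Grimme, 1 atm) at ωB97M-V/def2-TZVP//B3LYP-D3(BJ)/def2-SVP in the gas phase. Turn to the standard state, and the harmonic treatment gives a barrier that comes to 34.7 kcal/mol above the separated molecules, in free energy (harmonic, 1 M) at ωB97M-V/def2-TZVP//B3LYP-D3(BJ)/def2-SVP in the gas phase. The low-mode treatment there gives a barrier that comes to 35.0 kcal/mol above the separated molecules, in free energy (low modes after Grimme, 1 M) at ωB97M-V/def2-TZVP//B3LYP-D3(BJ)/def2-SVP in the gas phase.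

From where do you count? The two partners also form a complex, a minimum at the reactant end of the path. From that zero the calculation has a barrier that comes to 25.3 kcal/mol above the complex of the two partners, in electronic energy at ωB97M-V/def2-TZVP//B3LYP-D3(BJ)/def2-SVP in the gas phase. The same zero also carries a barrier that comes to 28.6 kcal/mol above the complex of the two partners, in free energy (low modes after Grimme, 1 M) at ωB97M-V/def2-TZVP//B3LYP-D3(BJ)/def2-SVP in the gas phase.

Where does the step lead? The calculation arrives at a reaction energy of -1.0 kcal/mol between the separate, relaxed molecules of the two sides, in electronic energy at ωB97M-V/def2-TZVP//B3LYP-D3(BJ)/def2-SVP in the gas phase. The blind forecast of -6.0 kcal/mol for the reaction energy in electronic energy between the separate, relaxed molecules of the two sides at ωB97M-V/def2-TZVP//B3LYP-D3(BJ)/def2-SVP in the gas phase proved 5.0 kcal/mol too low. The path itself has a reaction energy of 4.3 kcal/mol between the minima at the two ends of the path, in electronic energy at ωB97M-V/def2-TZVP//B3LYP-D3(BJ)/def2-SVP in the gas phase. You also meet a reaction energy of 11.5 kcal/mol between the minima at the two ends of the path, in electronic energy at B3LYP-D3(BJ)/def2-SVP in the gas phase.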